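Notes to self on the formyl shift in `C=NNC=O`. The forecaster could see the two drawn structures, `O=[CH:4][NH:7][N:1]=[CH2:3]` and `[H]/[N:7]=[N:1]\[CH2:3][CH:4]=O`, the list of bonds that change, and the method that was going to be applied. It could not see any energy, any optimised geometry, any bond order or any charge. Everything it said had to come out of the drawings.

What the drawings themselves give: the formyl carbon C4 sits on N7 in the reactant and on C3 in the product. N7-C4 breaks and C4-C3 forms. The N7-N1 bond rises to a double bond, and the C3-N1 bond drops to a single bond. C4, N7, N1 and C3 are the reacting atoms, and at the transition state they form a ring of four atoms.

Now the forecaster's line of thought. The forecaster reasoned that C4 would have to keep partial contact with N7 and with C3 at once inside that small ring. It expected such a shift across a three-atom frame to be costly when done in a single move. The forecaster thought the carbonyl group on C4 could ease the transfer somewhat, much as in an acyl transfer between two nucleophilic ends. It also expected the lone pair on N1 and the growing azo double bond to help release N7 from C4. The forecaster judged that the product should lie above the reactant, so the barrier was expected to be a demanding one. For the geometry it expected the new carbon-carbon contact to be still stretched and the old nitrogen-carbon bond to be clearly elongated. The forecaster assumed that making and breaking would be about equally advanced, and it guessed a central transition state.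

On to the calculation, geometry to begin with. For reference, the optimised minima have N7-C4 measuring 1.38 Å at the reactant end of the path and C4-C3 measuring 1.49 Å at the product end of the path. At the saddle point the new contact appears as C4-C3 measuring 2.19 Å at the transition state. The forecast of 2.10 Å for C4-C3 was 0.09 Å too short, which counts as a hit. The bond being given up comes out as N7-C4 measuring 2.12 Å. For that distance, the forecast of 1.85 Å for N7-C4 was 0.27 Å too short.

Next question: how far along is each bond? A convention note for my later self: the bond orders are of Wiberg's kind, in the IAO basis and the charges are IAO charges, at B3LYP-D3(BJ)/def2-SVP. In those terms C4-C3 has covered 31% of the way to its product bond order at the transition state, while N7-C4 has covered 73% of the way to its product bond order. Breaking is thus further along than making, contrary to the forecaster's guess that the two would be about equally advanced. Averaged, the two forming and breaking bonds have made 52% of their change in bond order on average. Where the saddle point sits on the path: the blind forecast that the transition state would be central holds: the saddle point is central.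

Finally the height of the thing. Convention for energies: the level is ωB97M-V/def2-TZVP//B3LYP-D3(BJ)/def2-SVP in the gas phase and the energies are given in electronic energy, unless something else is named; a barrier is counted from the minimum at the reactant end of the path. The product end comes with a 25.7 kcal/mol reaction energy in electronic energy between the minima at the two ends of the path at ωB97M-V/def2-TZVP//B3LYP-D3(BJ)/def2-SVP in the gas phase. The climb from `C=NNC=O` to the four-atom ring is a barrier in electronic energy above the minimum at the reactant end of the path at ωB97M-V/def2-TZVP//B3LYP-D3(BJ)/def2-SVP in the gas phase that comes to 90.6 kcal/mol. As to the height, the blind forecast of 42.0 kcal/mol for the barrier in electronic energy above the minimum at the reactant end of the path at ωB97M-V/def2-TZVP//B3LYP-D3(BJ)/def2-SVP in the gas phase was 48.6 kcal/mol too low.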